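At the reactant end of the path, before any bond has started to change, one molecule stands on the left of the arrow and two stand on the right: `O=[N+]([O-])c1cccc([C@H:6]2[CH:7]=[CH:3][CH2:5][C:9](=O)[O:2]2)c1>>O=[C:9]=[O:2].O=[N+]([O-])c1cccc(/[CH:6]=[CH:7]\[CH:3]=[CH2:5])c1`. The step drawn here, read from left to right, is a retro-hetero-Diels-Alder loss of carbon dioxide from a 3,6-dihydro-2-pyranone to a diene.

The reactant, `O=[N+]([O-])c1cccc([C@H:6]2[CH:7]=[CH:3][CH2:5][C:9](=O)[O:2]2)c1`, is a single ring bearing an aryl group. Six atoms make up that ring: O2, C9, C5, C3, C7 and C6, in that order around it. C9 is a carbonyl carbon: it carries an exocyclic oxygen, and with O2 it forms the ester group of the ring. C5 is a methylene carbon that stands between C9 and C3. C3 and C7 are joined by the one carbon-carbon double bond of the ring, and each of them carries one hydrogen. C6 is the stereocentre of the reactant. It is bonded to O2 and to C7, and it bears a hydrogen and the aryl group, a phenyl ring with a nitro group meta to the point of attachment.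

Two bonds of the ring break in this step: C5-C9 and C6-O2. These two cuts divide the ring into two fragments. One fragment holds C9, O2 and the exocyclic oxygen, and it leaves as carbon dioxide, `O=[C:9]=[O:2]`, in which O2-C9 rises to a double bond. The other fragment holds the four carbons C5, C3, C7 and C6, and it becomes the diene `O=[N+]([O-])c1cccc(/[CH:6]=[CH:7]\[CH:3]=[CH2:5])c1`. In the diene, C5-C3 rises to a double bond, C7-C6 rises to a double bond, and C3-C7 drops to a single bond. Each of the six bonds of the ring therefore changes, while no pair of atoms that is unbonded in the reactant becomes bonded. C5 ends as a terminal methylene carbon. C6 keeps its hydrogen and its aryl group and is no longer a stereocentre. The diene is drawn with cis geometry: the aryl group and C3 stand on the same side of the double bond between C6 and C7. The phenyl ring and its nitro group are drawn unchanged on both sides of the arrow.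

Energies are electronic, at B3LYP-D3(BJ)/def2-SVP in the gas phase, counted from the minimum at the reactant end of the path; how far a bond has come means the share made of its change in Wiberg bond order between the path's two ends. The step has a barrier of 38.5 kcal/mol and a reaction energy of -1.4 kcal/mol. The saddle point in numbers: C5-C9 1.78 Å (bond order 0.60) and C6-O2 2.24 Å (bond order 0.24). There the two breaking bonds have come 56% of their way on the mean; in its class, 409 steps computed alike, the median is 53% and eight of ten lie between 50% and 56%: this step lies at the upper edge of that span, within a point of its end. Halved at the median of their reaction energies, -0.4 kcal/mol, these steps show a median of 53% at the saddle points of the half with the lower reaction energies and of 54% in the other half: within a point of each other: in this class the two halves do not part; this step is of the half with the lower reaction energies. Beside two other classes computed alike, from the most downhill on, each with its median reaction energy and the median of how far the bonds have come at its saddle points: a Curtius rearrangement, 165 steps: -47.7 kcal/mol, 35%; a transfer of two hydrogens from an amine borane to a carbonyl group, 97 steps: -15.3 kcal/mol, 38%; this step's class, 409 steps: -0.4 kcal/mol, 53%. Over the steps of this step's class the bond in C5-C9's place is the further along at the saddle point in 0 of every 100, the one in C6-O2's place in 100; in 0 the two are level or no call can be made; in this step C6-O2 is the further along. Within 3 points of the median of this step's class: there lie eight of ten or more of its steps, and so much a next step of the class has to allow for. B3LYP-D3(BJ)/def2-SVP puts this step's barrier too low: on the same geometries ωB97M-V/def2-TZVP gives 46.1 kcal/mol. At ωB97M-V/def2-TZVP the median reaction energy for the Curtius rearrangement would be about -56 kcal/mol in place of -47.7 kcal/mol.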